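Bonds to make and break, by label: which ones does `CC[C:10](=[C:7]=[O:4])[C:9](C)=[O:5].C[C:6]#[C:1]C>>CC[c:10]1[c:7](=[O:4])[c:1](C)[c:6](C)[o:5][c:9]1C` ask for?

The step drawn here, read from left to right, is a [4+2] cycloaddition of an alpha-oxoketene with an alkyne to a 4H-pyran-4-one.

O5-C6 forms between the acetyl oxygen of one molecule and a carbon of the alkyne. C7-C1 forms between the ketene carbon of that same molecule and the other alkyne carbon. Both new bonds join the two molecules, and no bond breaks outright. The remaining drawn changes are changes of order: O5-C9 drops to a single bond, C10-C7 drops to a single bond, and C9-C10 rises to a double bond. The triple bond C6-C1 becomes a double bond.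

On the left, `CC[C:10](=[C:7]=[O:4])[C:9](C)=[O:5]` is a ketene whose carbon C10 carries an ethyl group and an acetyl group. In that acetyl group, C9 holds the carbonyl oxygen O5 and a methyl group. Its partner `C[C:6]#[C:1]C` is a symmetrical alkyne with a methyl group on each of C1 and C6. C7, the ketene carbon, carries O4.

On the right, `CC[c:10]1[c:9](C)[o:5][c:6](C)[c:1](C)[c:7]1=[O:4]` is one molecule built on a six-membered ring with one oxygen atom in it. Read round, the ring runs C10, C7, C1, C6, O5, C9, and O4 stands outside it as a carbonyl oxygen.

The two reaction energies told here are taken between the separate, relaxed molecules of the two sides, as the product side's energy less the reactant side's; the level is B3LYP-D3(BJ)/def2-SVP in the gas phase, for geometries and harmonic frequencies too; the class is one in which two molecules become one; each species counts as an ideal gas at 1 atm, 298.15 K.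

The electronic reaction energy of this step, -62.3 kcal/mol, becomes -43.4 kcal/mol in free energy: the correction amounts to +18.9 kcal/mol.

+15.4 kcal/mol is the entropy term by itself: two freely moving molecules have become one, which trades translation and rotation for vibration; zero-point energy and thermal enthalpy make up the other +3.5 kcal/mol of the correction.

Across all classes, over 22,021 computed steps in which two molecules become one (none larger than 28 non-hydrogen atoms), around a median of +18.1 kcal/mol, four in five of the corrections lie from +16.1 kcal/mol to +19.7 kcal/mol; without a class to go by, the estimate is the electronic reaction energy plus 18.1 kcal/mol, give or take 2.0 kcal/mol. That margin comes from the classes counted, most of them cycloadditions, and does not hold for every class: many steps that join two molecules add only about 15 kcal/mol.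

In this one class 277 steps are counted: median correction +18.8 kcal/mol, four fifths of them between +17.5 kcal/mol and +20.1 kcal/mol; this step lies inside that range.

Knowing the class sharpens the estimate: add 18.8 kcal/mol to the electronic reaction energy of a further step to reach the one in free energy, margin 1.3 kcal/mol, as far as that range reaches from the median; both margins are on the correction between the two kinds of energy, neither on the level's own error.

Here the rule by the count of molecules yields -44.2 kcal/mol and the calculation -43.4 kcal/mol: a gap of 0.8 kcal/mol, inside that rule's margin of 2.0 kcal/mol.

By the class's median, -62.3 kcal/mol plus 18.8 kcal/mol, the estimate for this step is -43.5 kcal/mol: a gap of 0.1 kcal/mol to the computed -43.4 kcal/mol, inside the class's margin of 1.3 kcal/mol; on this step the class's rule is the closer of the two.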